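Two bonds have to be made in `COC(=O)[C:4](C#N)=[N+:6]=[N-:2].N#CC[N:9]=[CH2:8]>>COC(=O)[C@@:4]1(C#N)[N:6]=[N:2][N:9](CC#N)[CH2:8]1`: C4-C8 and N2-N9. No bond breaks outright, but C4-N6 drops to a single bond and C8-N9 drops to a single bond. The step drawn here, read from left to right, is a 1,3-dipolar cycloaddition of a diazo compound to an imine. Partner A is `COC(=O)[C:4](C#N)=[N+:6]=[N-:2]`, which bears N2, C4 and N6, and partner B is `[CH2:8]=[N:9]CC#N`, which bears C8 and N9.

Now look at what sits on the reacting atoms. C4 carries the ester group and the cyano group, and it is joined to the chain N6 and N2. C8 is a plain methylene end, and N9 carries the cyanomethyl group. C4, N6, N2, N9 and C8 end up in a ring of five atoms, with both groups of C4 still on that carbon.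

That leaves plenty to ask. How close do the reacting ends come at the top of the path, and how far has each new bond come there? Which partner hands charge to the other? What does it cost to bend each partner into shape? How high is the climb, and where does the step end?

The optimised transition state has lengths of 2.05 Å for C4-C8 and 2.02 Å for N2-N9 at the transition state. In the product the same pair stands at a C4-C8 distance of 1.55 Å at the product end of the path and an N2-N9 distance of 1.35 Å. The charges are IAO charges and the bond orders are of Wiberg's kind, in the IAO basis, at B3LYP-D3(BJ)/def2-SVP. C4-C8 stands at 49% of its change in bond order at the transition state, and N2-N9 stands at 35% of its change in bond order. On average the two forming bonds stand at 42% of their change in bond order. The transition state also carries a bond order of 1.07 for C4-N6 and a bond order of 1.46 for C8-N9. This is a central transition state, and the path runs in one stage.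

Next, the direction of charge flow. Partner A has given up 0.06 e of charge at the transition state, and partner B has taken up 0.06 e of charge at the transition state. The frontier orbitals give a second reading: the gap from the HOMO of partner B to the LUMO of partner A at B3LYP-D3(BJ)/def2-SVP, 4.8 eV, is smaller than the gap from the HOMO of partner A to the LUMO of partner B at B3LYP-D3(BJ)/def2-SVP, 6.5 eV.

Then comes the bill for reaching this structure. Barriers are counted from the complex of the two partners; unless something else is named they are given in electronic energy, in the gas phase, at M06-2X/def2-TZVP//B3LYP-D3(BJ)/def2-SVP. For the bending and the contact between the partners, the 31.7 kcal/mol of electronic energy to distort partner A, the 10.9 kcal/mol of electronic energy to distort partner B and the electronic interaction energy of -25.0 kcal/mol between them add up to the barrier of 17.6 kcal/mol in electronic energy above the separated molecules at B3LYP-D3(BJ)/def2-SVP in the gas phase. For the step as a whole, the calculation gives a 31.6 kcal/mol barrier in electronic energy above the complex of the two partners at M06-2X/def2-TZVP//B3LYP-D3(BJ)/def2-SVP in the gas phase. The step ends with a -5.7 kcal/mol reaction energy in electronic energy between the minima at the two ends of the path at M06-2X/def2-TZVP//B3LYP-D3(BJ)/def2-SVP in the gas phase.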